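`CC[N+:1]([B-:5](Cl)(Cl)[CH2:7][CH:2]=[CH2:3])=[CH2:6]>>CC[N:1]([B:5](Cl)Cl)[CH2:6][CH2:3][CH:2]=[CH2:7]`

`CC(C)(C)[N+:1]([B-:5](Cl)(Cl)[CH2:7][CH:2]=[CH2:3])=[CH2:6]>>CC(C)(C)[N:1]([B:5](Cl)Cl)[CH2:6][CH2:3][CH:2]=[CH2:7]`

The two reactions drawn here belong to one class: read from left to right, each is a transfer of the allyl group from boron to the imine carbon within the adduct of an allylborane with an imine, over a ring of six, giving an aminoborane.

Only one thing differs between these two drawings: the group on N1, ethyl in the ethyl member and tert-butyl in the tert-butyl member. Everything else is the same, atom for atom. Each starting molecule is a neutral adduct with a positive formal charge on N1 and a negative one on B5. B5 carries two chlorines, N1 and the allyl chain, which is attached through C7; C2 and C3 complete that chain, with a double bond between them. N1 is also double-bonded to C6, a methylene carbon. The ring of six runs B5, N1, C6, C3, C2, C7. In both members the new carbon-carbon bond C3-C6 forms and C7-B5 breaks. C2-C7 rises to a double bond, while C3-C2 and N1-C6 each drop to a single bond. The changed group stands directly on a ring atom: N1 is bonded to C6, which gains a bond, and to B5, which loses one, and N1 keeps both of those neighbours. Each product is an open-chain aminoborane: N1 carries its ethyl or tert-butyl group, a boron with two chlorines, and a four-carbon chain running C6, C3, C2, C7.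

One set of geometries, from B3LYP-D3(BJ)/def2-SVP, serves both levels; two barriers that lie 1.0 kcal/mol or less apart count as too close to call; either member's barrier starts from the reactant at its lowest located minimum; the barriers are given in electronic energy, in the gas phase. The members are compared by their boat transition states, and the chair ones are left out.

At B3LYP-D3(BJ)/def2-SVP the calculation gives 13.8 kcal/mol for the ethyl member and 16.1 kcal/mol for the tert-butyl member: the ethyl member has the lower barrier, by 2.3 kcal/mol.

For the ethyl member the barrier at B3LYP-D3(BJ)/def2-TZVP is 15.3 kcal/mol, for the tert-butyl member it is 18.0 kcal/mol, a gap of 2.7 kcal/mol with the ethyl member as the lower.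

The change from B3LYP-D3(BJ)/def2-SVP to B3LYP-D3(BJ)/def2-TZVP moves the ethyl member's barrier by +1.5 kcal/mol and the tert-butyl member's by +1.9 kcal/mol: the gap (the tert-butyl member's barrier less the ethyl member's) goes from +2.3 kcal/mol to +2.7 kcal/mol and so moves by 0.4 kcal/mol.

Taking the counted pairs of the class together, 213 pairs of 158 reactions, by size, the median move is 1.4 kcal/mol for a barrier and 0.2 kcal/mol for a gap, and eight gaps of ten move by 0.4 kcal/mol or less; where the gap is called at B3LYP-D3(BJ)/def2-SVP, in 136 pairs, the order holds at B3LYP-D3(BJ)/def2-TZVP in 128, turns in none and is too close to call in 8; the class's count takes in this pair too.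

For a further pair of this class, the gap at B3LYP-D3(BJ)/def2-TZVP is usually found within 0.4 kcal/mol of the gap at B3LYP-D3(BJ)/def2-SVP; a single barrier is another matter: its median move, 1.4 kcal/mol, is at least twice the gap's, 0.2 kcal/mol; these numbers are on the change of level alone, not on how true either level is.

Here the gap moves by 0.4 kcal/mol, which is within the allowance of 0.4 kcal/mol; the order of the two holds, with the ethyl member the lower at B3LYP-D3(BJ)/def2-SVP as at B3LYP-D3(BJ)/def2-TZVP.

How often such an estimate holds was counted on some computed cases of the class; for further cases it may hold less often.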